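`CO[C:7]1=[C:9](OC)[C@H:5](c2ccco2)[C:2]1=O`

Four carbons carry the changes, and the bonds to read are C2-C5, C2-C7, C9-C5 and C7-C9 in this reaction: `CO[C:7]1=[C:9](OC)[C@H:5](c2ccco2)[C:2]1=O>>CO[C:7](/[C:9](OC)=[CH:5]/c1ccco1)=[C:2]=O`. The step drawn here, read from left to right, is an electrocyclic ring opening of a cyclobutenone to a vinylketene.

The reactant is built on a four-membered carbon ring. C2 is the carbonyl carbon of that ring: it is double-bonded to its oxygen and singly bonded to C5 and to C7. C7 and C9 are the two alkene carbons of the ring, and each of them bears a methoxy group. C5 is the one saturated ring carbon. It is a stereocentre, bonded to C2 and C9, and it bears one hydrogen and a furyl group, joined through the furan carbon next to the furan oxygen. The furan ring has no bond on the list of changes, and neither has either methoxy group.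

C2-C5 breaks, and the four-membered ring is open. C2-C7 rises to a double bond. C9-C5 rises to a double bond. C7-C9 drops to a single bond. No two atoms that stand apart in the reactant become bonded, and no atom enters or leaves: reactant and product are isomers.

What is new in the product is an open chain with two features. C2 now bears two double bonds, one to its oxygen and one to C7, and this is the ketene unit. C5 is now an alkene carbon with its hydrogen and furyl group, its stereocentre is gone, and the structure as drawn has the furyl group and C7 on opposite sides of the C9-C5 double bond.

In this class one molecule passes through the saddle point; level, geometries and harmonic frequencies: B3LYP-D3(BJ)/def2-SVP; an ideal gas, 298.15 K, 1 atm; barriers count from the minimum at the reactant end of the path.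

The Gibbs free energy of activation is the electronic barrier plus the changes in zero-point energy and thermal enthalpy, plus the entropy term, which is minus the temperature times the change in entropy.

In electronic energy 20.3 kcal/mol, in free energy 20.0 kcal/mol: this reaction's correction comes to -0.3 kcal/mol.

96 reactions counted for the class: a median correction of -1.4 kcal/mol, four in five between -2.0 kcal/mol and -1.0 kcal/mol; here it lies over that range.

What to try on a further reaction of the class: take off 1.4 kcal/mol, allow a margin of 0.6 kcal/mol; at least four cases in five stayed inside that.

What the median correction gives here, 18.9 kcal/mol, misses the computed 20.0 kcal/mol by 1.1 kcal/mol: outside the margin.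

How often such an estimate holds was counted on some computed cases of the class; for further cases it may hold less often.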